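At the reactant end of the path stand two molecules, the nitrile sulfide `Clc1ccc([C:1]#[N+:7][S-:9])cc1` and the alkene `CS[CH:8]=[CH2:4]`. The whole change is written `Clc1ccc([C:1]#[N+:7][S-:9])cc1.CS[CH:8]=[CH2:4]>>CS[C@@H:8]1[S:9][N:7]=[C:1](c2ccc(Cl)cc2)[CH2:4]1`. The step drawn here, read from left to right, is a 1,3-dipolar cycloaddition of a nitrile sulfide to an alkene.

In the nitrile sulfide, C1 carries the chlorophenyl ring and is drawn with a triple bond to N7, and N7 is bound to S9. N7 bears the formal positive charge and S9 the formal negative charge. In the alkene, C8 carries the methylthio group, and C4 is the methylene end of the double bond.

The product `CS[C@@H:8]1[S:9][N:7]=[C:1](c2ccc(Cl)cc2)[CH2:4]1` holds a five-membered ring. Its atoms run in the order C8, S9, N7, C1, C4. Two bonds form: C1-C4 joins the carbon of the nitrile sulfide to the methylene end of the alkene, and S9-C8 joins the sulfur to the carbon that carries the methylthio group. C4-C8 drops to a single bond. C1-N7 is drawn as a triple bond on the left and as a double bond on the right. The formal charges on N7 and S9 are gone from the drawn product, and C8 is a stereocentre there. The chlorophenyl ring stays on C1, and the methylthio group stays on C8.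

For the energies in this account, barriers are counted from the complex of the two partners; unless something else is named they are given in electronic energy, in the gas phase, at B3LYP-D3(BJ)/def2-SVP. By bond order is meant the Wiberg bond order in the IAO basis. The atoms to watch are C1 and C4, then S9 and C8. 3% into the stretch of the path in which the bonds change, the electronic energy at B3LYP-D3(BJ)/def2-SVP in the gas phase stands at 7.9 kcal/mol above the complex of the two partners; C1-C4 is 2.63 Å long (bond order 0.07), S9-C8 is 3.21 Å long (0.05).

Where does the transition state lie? The transition state comes at 28% of the stretch of the path in which the bonds change, and judged by how far the bond changes have come, the transition state is early.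

How high does that saddle point stand? The calculation puts the climb at an 11.7 kcal/mol barrier in electronic energy above the complex of the two partners at B3LYP-D3(BJ)/def2-SVP in the gas phase. Beside it stands a 15.3 kcal/mol barrier in electronic energy above the complex of the two partners at ωB97M-V/def2-TZVP//B3LYP-D3(BJ)/def2-SVP in the gas phase.

Do the two new bonds change together or one after the other? Along the path the bonds change in one stage. C1-C4 is half changed at 38% of the stretch of the path in which the bonds change, and S9-C8 is half changed at 54% of that stretch.

Beyond the saddle point, the same two pairs of atoms, C1 with C4 and S9 with C8, are the ones to look at. 75% into the stretch of the path in which the bonds change, the electronic energy at B3LYP-D3(BJ)/def2-SVP in the gas phase stands at 13.9 kcal/mol below the complex of the two partners; C1-C4 is 1.57 Å long (bond order 0.93), S9-C8 is 2.45 Å long (0.66). The point at 75% of that stretch is not the path's end: its energy stands 21.1 kcal/mol above the minimum at the product end of the path. The step as a whole has a reaction energy in electronic energy between the minima at the two ends of the path at B3LYP-D3(BJ)/def2-SVP in the gas phase that comes to -35.0 kcal/mol. This step's reaction energy is better taken from ωB97M-V/def2-TZVP, which on the same geometries gives -44.8 kcal/mol.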